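`Fc1c(F)c(F)c([C:3]#[N+:5][CH2-:7])c(F)c1F.c1coc([C:9]#[N:8])n1>>Fc1c(F)c(F)c([C:3]2=[N:5][CH2:7][N:8]=[C:9]2c2ncco2)c(F)c1F`

`Fc1c(F)c(F)c([C:3]#[N+:5][CH2-:7])c(F)c1F.Fc1cc(F)cc([C:9]#[N:8])c1>>Fc1cc(F)cc([C:9]2=[N:8][CH2:7][N:5]=[C:3]2c2c(F)c(F)c(F)c(F)c2F)c1`

The pair shown is made of two reactions of a single class: each time, from left to right as drawn, a 1,3-dipolar cycloaddition of a nitrile ylide to a cyano group.

Same in both: the left-hand side holds the nitrile ylide `[CH2-:7][N+:5]#[C:3]c1c(F)c(F)c(F)c(F)c1F`, a chain of C3, N5 and C7 with a pentafluorophenyl group on C3, a positive formal charge on N5 and a negative one on the methylene end C7. Its partner is a nitrile with the cyano group C9 and N8: `[N:8]#[C:9]c1ncco1` in the oxazol-2-yl member, `[N:8]#[C:9]c1cc(F)cc(F)c1` in the 3,5-difluorophenyl member. Each right-hand side is a single uncharged molecule, `Fc1c(F)c(F)c([C:3]2=[N:5][CH2:7][N:8]=[C:9]2c2ncco2)c(F)c1F` and `Fc1cc(F)cc([C:9]2=[N:8][CH2:7][N:5]=[C:3]2c2c(F)c(F)c(F)c(F)c2F)c1` in that order, and it contains a new five-membered ring. Going round it: C3, N5, C7, N8, C9, back to C3.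

The right-hand side has two bonds that the left-hand side lacks: C3-C9 and C7-N8. No bond is gone outright. C9-N8 is triple on the left and double on the right, and the ylide's triple bond is a double bond on the right as well.

The one group swapped is the one on C9: oxazol-2-yl in one member, 3,5-difluorophenyl in the other. It sits directly on C9 on both sides, on the cyano carbon at left and on a ring carbon at right. In the oxazol-2-yl member, the carbon bound to C9 stands between the oxygen and the nitrogen of the oxazole ring. In the 3,5-difluorophenyl member, each fluorine sits two ring bonds from the carbon bound to C9.

Neither the kind of energy nor the level changes: each number is an electronic reaction energy at B3LYP-D3(BJ)/def2-SVP; one definition serves both members: right-hand side less left-hand side, taken between the separate, relaxed molecules of the two sides; two reaction energies within 1.0 kcal/mol of each other are too close to call; otherwise the more negative one is named as the lower; structures are not part of the comparison: reactants and products are the gas-phase ones in both media.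

The oxazol-2-yl member's reaction energy in the gas phase amounts to -66.7 kcal/mol, the 3,5-difluorophenyl member's to -62.0 kcal/mol: a difference of 4.7 kcal/mol, and the oxazol-2-yl member lies lower.

In a conductor-like polarizable continuum model of toluene the oxazol-2-yl member shows a reaction energy of -65.9 kcal/mol, the 3,5-difluorophenyl member one of -61.0 kcal/mol, so that the oxazol-2-yl member lies 4.9 kcal/mol lower.

The 3,5-difluorophenyl member's reaction energy less the oxazol-2-yl member's equals the energy of an exchange on paper, in which the 3,5-difluorophenyl member's reaction runs forwards and the oxazol-2-yl member's backwards.

Putting the conductor-like model of toluene in place of the gas phase shifts the oxazol-2-yl member's reaction energy by +0.8 kcal/mol and the 3,5-difluorophenyl member's by +1.0 kcal/mol; the difference reads +4.7 kcal/mol in the gas phase and +4.9 kcal/mol in the conductor-like model of toluene and so changes by 0.2 kcal/mol.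

Within the class (42 counted pairs from 36 reactions), this change of medium shifts a reaction energy by 1.2 kcal/mol and the difference within a pair by 0.2 kcal/mol, median sizes; in eight pairs out of ten the difference changes by at most 0.8 kcal/mol; 28 pairs can be ranked in the gas phase, and in the conductor-like model of toluene the ranking is unchanged in 25, reversed in none and lost, as too close, in 3; this pair is one of the pairs counted for the class.

If a pair is a new one of this class, no correction is applied: the difference in the gas phase is taken over in the conductor-like model of toluene, and eight times out of ten that misses by 0.8 kcal/mol or less; of the 28 ranked pairs the ranking survives in 25; single reaction energies are shifted at least twice as much, 1.2 kcal/mol against 0.2 kcal/mol in the median; what is measured is the change of medium, not the error of the continuum model.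

For this pair the rule is off by 0.2 kcal/mol, a miss within the 0.8 kcal/mol that covers eight pairs in ten; and the oxazol-2-yl member keeps the lower reaction energy from the gas phase to the conductor-like model of toluene.

How often such an estimate holds was counted on some computed cases of the class; for further cases it may hold less often.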